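The reactant end of the path holds two partners, and the step as drawn is `CC(=O)/[CH:1]=[N+:7](\C)[CH2-:5].COC[N:6]=[CH2:9]>>COC[N:6]1[CH2:5][N:7](C)[C@@H:1](C(C)=O)[CH2:9]1`. As drawn, from left to right, this step is a 1,3-dipolar cycloaddition of an azomethine ylide to an imine.

In the dipole, C1 bears a hydrogen atom and an acetyl group, and a double bond joins it to N7. N7 is the middle atom of the dipole: it bears a methyl group and the formal positive charge. C5 is a methylene end, joined to N7 by a single bond, and it bears the formal negative charge. C1 and C5 are thus the two ends of the dipole. In the partner imine, C9 is a methylene end, and a double bond joins it to N6, which bears the methoxymethyl group. Setting the two sides of the arrow against each other gives the bonds that must change. C1-C9 forms, joining one carbon end of the dipole to the imine carbon. C5-N6 forms, joining the other carbon end to the imine nitrogen. C9-N6 and C1-N7 each drop to a single bond. The acetyl, methyl and methoxymethyl groups stay on C1, N7 and N6. The drawn product is a five-membered ring of two nitrogen atoms and three carbon atoms, and it carries no formal charges. The path in the calculation passes through the exo transition state, with the acetyl carbonyl group s-cis to the C1-N7 double bond, exo meaning that the methoxymethyl group on N6 points away from N7.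

Where does the transition state lie? The transition state lies at 45% of the stretch of the path in which the bonds change. The level is B3LYP-D3(BJ)/def2-SVP in the gas phase, the energies are given in electronic energy and a barrier is counted from the complex of the two partners, unless something else is named. The charges are IAO charges and the bond orders are of Wiberg's kind, in the IAO basis. At the transition state, the atoms to look at are C1 and C9, and C5 and N6. 45% into the stretch of the path in which the bonds change, the electronic energy at B3LYP-D3(BJ)/def2-SVP in the gas phase stands at 5.3 kcal/mol above the complex of the two partners; C1-C9 is 2.23 Å long (bond order 0.36), C5-N6 is 2.23 Å long (0.30).

How high is the climb to this point? The calculation gives a 5.3 kcal/mol barrier at B3LYP-D3(BJ)/def2-SVP in the gas phase, in electronic energy, above the complex of the two partners, beside a 6.7 kcal/mol barrier at ωB97M-V/def2-TZVP//B3LYP-D3(BJ)/def2-SVP in the gas phase, in electronic energy, above the complex of the two partners.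

How far have the two forming bonds come at the transition state? The two forming bonds have made 32% of their change in bond order at the transition state, on average: by that measure (under 40% early, over 60% late) it is early; where it lies on the way, in per cent of the stretch, is another measure. The path runs in one stage.

Then C1, C9, C5 and N6 remain the atoms to look at. 99% into the stretch of the path in which the bonds change, the electronic energy at B3LYP-D3(BJ)/def2-SVP in the gas phase stands at 27.9 kcal/mol below the complex of the two partners; C1-C9 is 1.63 Å long (bond order 0.92), C5-N6 is 1.61 Å long (0.89). From the point at 99% of that stretch the energy has 7.1 kcal/mol yet to fall to the minimum at the product end of the path. For the step as drawn, the calculation gives a reaction energy of -35.0 kcal/mol at B3LYP-D3(BJ)/def2-SVP in the gas phase, in electronic energy, between the minima at the two ends of the path.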